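`[CH2:9]1[N:6](/[C:2](=[N:3]/[H])N)[CH2:1][CH2:5][CH2:4][C@H:7]1[C:8](=O)Nc1cc(ccc1)OCc1ccc(cc1)F`

Start with what hangs off the ring, the two groups I need to track. N6 carries C2, a carbon that holds N3 through a double bond and also bears an amino group. C7 carries C8, the carbonyl carbon of an amide, and that amide nitrogen leads to a benzene ring, which in turn bears an ether oxygen, a methylene and a second benzene ring with fluorine on it. Here is the whole molecule: `[CH2:9]1[N:6](/[C:2](=[N:3]/[H])N)[CH2:1][CH2:5][CH2:4][C@H:7]1[C:8](=O)Nc1cc(ccc1)OCc1ccc(cc1)F`

What happens here is a piperidine ring passing out of its chair.

The moving loop runs C1-C5-C4-C7-C9-N6 and back to C1. C1, C5, C4 and C9 are plain methylene carbons, and C7 holds one hydrogen beside C8, with its configuration fixed in the drawing. N6 is bonded to C1, C9 and C2. The two spots to watch are C7 and N6, with C9 between them. Every bond stays in place along this path, and start and end are drawn alike, which leaves the whole story in the shape of the ring.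

Geometries and energies were taken from OrbMol v2, a neural network potential.

The drawing leaves several things open. Which way does C8 point at the start? What shape does the ring reach at the end? How deep is the pucker at each of the three points? Does N6 stay flat as the ring moves, or does it fold? How far does the C2-N6 link turn out of flat at the top of the path?

Now the answers, point by point. C8 on C7 is axial in the starting chair. The two minima are a chair and a twist-boat. The ring's puckering amplitude goes from 0.58 Å in the chair to 0.58 Å at the saddle point and to 0.78 Å in the twist-boat. The total of the bond angles around N6 moves from about 360° through 358° in the transition structure to about 355°. The departure from flat about C2-N6 is about 20° at the saddle point.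

Energies are gas-phase electronic energy, measured from the starting form.

The climb takes a 7.7 kcal/mol barrier.

The barrier rests on a single initial conformer.

The step ends 2.6 kcal/mol above its start. That leaves 5.1 kcal/mol for the reverse step.

The opposite chair lies beyond this step and was not computed.

A chair with an axial group need not be the lower of the ring's two chairs.

The potential imitates ωB97M-V with def2-TZVPD.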